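Take the ring of six reacting atoms that you meet at the saddle point of `CC[CH:8]([OH:9])[CH2:1][CH3:7]>>CC[CH:8]=[O:9].[CH2:7]=[CH2:1].[H][H]`: H9, O9, C8, C1, C7 and H7. In this step, as in every member of its class, a hydrogen-hydrogen bond forms, a carbon-carbon bond breaks, a carbon-hydrogen bond breaks, a hydrogen-oxygen bond breaks, a carbon-carbon single bond becomes a double bond and a carbon-oxygen single bond becomes a double bond; the members are steps that start from one molecule, all from two public data sets and recomputed here. The class takes in which changing bonds share an atom and leaves out all else in a structure; in size the members go up to 8 non-hydrogen atoms.

What do you start from? One molecule, `CC[CH:8]([OH:9])[CH2:1][CH3:7]`, an alcohol with an unbranched chain of five carbons. Which atom carries the hydroxyl group? C8, the middle carbon of that chain: O9 is bonded to it, and H9 is bonded to O9. C8 also bears one hydrogen and an ethyl group. Look now at the second ethyl group on C8. C1 is its methylene carbon, bonded to C8, and C7 is its methyl carbon, with H7 as one of its three hydrogens.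

What has to change? The O9-H9 bond breaks and the C7-H7 bond breaks, and the new H9-H7 bond forms between the two hydrogens. The C8-C1 bond breaks as well, and the chain comes apart there. C1-C7 rises to a double bond, and C8-O9 rises to a double bond. And what do you end with? Three molecules: `CC[CH:8]=[O:9]`, propanal, in which C8 bears the doubly bonded O9, its hydrogen and the ethyl group; `[CH2:7]=[CH2:1]`, ethene, made of C1 and C7; and `[H][H]`, dihydrogen, made of H9 and H7.

The two barriers are taken from the minimum at the reactant end of the path; one level serves throughout, B3LYP-D3(BJ)/def2-SVP, for geometries and harmonic frequencies too; free energies are for an ideal gas at 1 atm, 298.15 K; in this class one molecule passes through the saddle point. A Gibbs free energy of activation adds to the electronic barrier the changes in zero-point energy, thermal enthalpy and, times minus the temperature, entropy. In electronic energy the barrier is 81.8 kcal/mol, in free energy 74.5 kcal/mol: this step's correction comes to -7.3 kcal/mol. The entropy term alone comes to -0.2 kcal/mol: a single molecule keeps its translation and nearly all its rotation on the way to the saddle point. Among 41 steps of this class the correction runs from -8.7 kcal/mol to -5.5 kcal/mol in four cases of five, with -7.5 kcal/mol as its median; the step told here lies inside that range. For a further step of the class: its electronic barrier less 7.5 kcal/mol, margin 2.0 kcal/mol: enough in at least four of five counted steps. Applied here the rule yields 74.3 kcal/mol, the calculation 74.5 kcal/mol; that leaves 0.2 kcal/mol, which is inside the margin. This step's electronic barrier is better taken from ωB97M-V/def2-TZVP, which on the same geometries gives 90.3 kcal/mol.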